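`COC[NH2+:5][BH3-:7].C1CC([N:4]=[CH2:8])C1`

Two bonds have to be made, H5-N4 and H7-C8, and two have to be broken, H5-N5 and B7-H7, in this reaction: `COC[NH2+:5][BH3-:7].C1CC([N:4]=[CH2:8])C1>>COC[NH:5][BH2:7].C1CC([NH:4][CH3:8])C1`. The step drawn here, read from left to right, is a transfer of two hydrogens from an amine borane to an imine. The amine borane `[BH3-:7][NH2+:5]COC` has boron B7 joined to nitrogen N5. B7 carries three hydrogens, among them H7, and a formal negative charge. N5 carries two hydrogens, among them H5, along with a formal positive charge and a methoxymethyl group. The imine `[CH2:8]=[N:4]C1CCC1` has a double bond between N4 and C8. C8 is a methylene end with two hydrogens, and N4 carries a cyclobutyl group, a four-membered carbon ring joined through one ring carbon. In the amine `[CH3:8][NH:4]C1CCC1`, C8-N4 drops to a single bond, N4 bears the former H5, and C8 is a methyl group that includes H7. In `[BH2:7][NH:5]COC`, N5 has one hydrogen, B7 has two, and neither atom carries a formal charge. Barriers from the separated molecules, in electronic energy, in the gas phase, on geometries optimised at B3LYP-D3(BJ)/def2-SVP. The barrier of this step: 4.2 kcal/mol at B3LYP-D3(BJ)/def2-SVP; 13.3 kcal/mol at ωB97M-V/def2-TZVP; the move, +9.1 kcal/mol. Computed alike, 122 steps of its class show a median move of +7.8 kcal/mol; eight of ten are found in the span from +6.9 kcal/mol to +8.8 kcal/mol: this step lies over the upper end of that span. On a next step computed alike the B3LYP-D3(BJ)/def2-SVP barrier and the class's median together estimate the barrier that ωB97M-V/def2-TZVP would give, allowance 1.0 kcal/mol: eight of ten or more of the counted steps lay inside. With nothing added this step's barriers at B3LYP-D3(BJ)/def2-SVP and at ωB97M-V/def2-TZVP lie 9.1 kcal/mol apart; the sum with the median, 12.0 kcal/mol, is 1.3 kcal/mol off, outside the allowance. This step is not among the 122 steps counted.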